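By the time silicon has reached its new carbon, how much of its old bond is left? Look at the reaction you have to think through: `C[SiH:1](C)[CH2:5]/[CH:7]=[CH:6]/C(F)(F)F>>C[SiH:1](C)[C@H:6](C(F)(F)F)[CH:7]=[CH2:5]`.

The step drawn here, read from left to right, is a 1,3-silyl shift of an allylsilane.

What do you see on the left? Si1 carries two methyl groups and a hydrogen, and it sits on C5, a methylene end. C5 is joined to C7, and C7 has a double bond to C6, the carbon bearing the trifluoromethyl group. And on the right? Si1 now sits on C6, and the double bond lies between C7 and C5. So Si1-C6 forms and Si1-C5 breaks, while C5-C7 rises to a double bond and C7-C6 drops to a single bond. Does Si1-C5 go ahead of Si1-C6, or do the two keep pace? Does the path stop anywhere on the way?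

Take the lengths. The bond that must break starts from Si1-C5 measuring 1.91 Å at the reactant end of the path, and the bond that must form arrives at Si1-C6 measuring 1.94 Å at the product end of the path. What lies between them? The saddle point has 2.41 Å for Si1-C6 and 2.40 Å for Si1-C5 at the transition state.

How far has each bond come? Here, by bond order is meant the Wiberg bond order in the IAO basis, by charge the IAO charge, at B3LYP-D3(BJ)/def2-SVP. The optimised structure has a bond order of 0.22 for Si1-C6 at the transition state and a bond order of 0.22 for Si1-C5. Now count the progress from each bond's own start: Si1-C6 has made 25% of its change in bond order, and Si1-C5 has made 76% of its change in bond order. As for the sequence, along the path Si1-C5 changes before Si1-C6.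

Does the path stop on the way? The path has a single stage. And where between the two ends do you find the saddle point? The transition state is central.

What happens to the charge on the carbon that silicon is reaching? C6 carries a charge of -0.23 e on C6 at the reactant end of the path and a charge of -0.37 e on C6 at the transition state.

Now, how high is the climb? Unless something else is named, an energy here is an electronic energy at ωB97M-V/def2-TZVP on geometries from B3LYP-D3(BJ)/def2-SVP in the gas phase, and a barrier is counted from the reactant at its lowest located minimum. The calculation finds a 47.5 kcal/mol barrier in electronic energy above the reactant at its lowest located minimum at ωB97M-V/def2-TZVP//B3LYP-D3(BJ)/def2-SVP in the gas phase. And where does the step end? Your answer is a reaction energy of 0.7 kcal/mol in electronic energy between the separate, relaxed molecules of the two sides at ωB97M-V/def2-TZVP//B3LYP-D3(BJ)/def2-SVP in the gas phase.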